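Which groups sit on the reacting atoms as drawn? The labelled reaction is `N#C[C:9]#[N+:1][O-:6].CO/[CH:2]=[CH:5]/[N+](=O)[O-]>>CO[C@@H:2]1[C:9](C#N)=[N:1][O:6][C@H:5]1[N+](=O)[O-]`.

As drawn, from left to right, this step is a 1,3-dipolar cycloaddition of a nitrile oxide to an alkene.

On the left stand two molecules. The nitrile oxide has a chain of three atoms, C9, N1 and O6: C9 carries a cyano group and is joined to N1 by a triple bond, N1 bears a formal positive charge, and O6, bound to N1, bears a formal negative charge. The alkene has two carbons, C2 and C5, joined by a double bond. C2 carries a methoxy group and one hydrogen; C5 carries a nitro group and one hydrogen.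

What stands on the right? One molecule, with a ring of five atoms, read round as C2, C9, N1, O6 and C5.

Which bonds are new, and which are gone? C9-C2 is a new carbon-carbon bond and O6-C5 a new carbon-oxygen bond. C2-C5 drops to a single bond. C9-N1, triple on the left, is double on the right, and the formal charges at N1 and O6 are gone.

What is new at C2 and C5? Each is a stereocentre on the right, bearing its own group, one hydrogen and two ring neighbours.

A reaction energy is the difference between the separate, relaxed molecules of the two sides; one set of geometries, optimised at B3LYP-D3(BJ)/def2-SVP, serves both levels; electronic energies in the gas phase are used throughout.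

This step's reaction energy is -30.3 kcal/mol at B3LYP-D3(BJ)/def2-SVP and -42.0 kcal/mol at ωB97M-V/def2-TZVP, a shift of -11.7 kcal/mol.

For this class (1,539 counted steps), shifts run from -9.6 kcal/mol to -5.8 kcal/mol in eight cases of ten, with a median of -7.2 kcal/mol; among those counted, this step lies under that span.

For a further step in this class, its reaction energy at B3LYP-D3(BJ)/def2-SVP less 7.2 kcal/mol stands for the one at ωB97M-V/def2-TZVP, usually to within 2.4 kcal/mol, that span's farthest reach from its median; that margin is on the change of level alone.

Worked on this step, -30.3 kcal/mol less 7.2 kcal/mol makes -37.5 kcal/mol; the calculation at ωB97M-V/def2-TZVP has -42.0 kcal/mol; the two values lie 4.5 kcal/mol apart, outside the margin.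

How often such an estimate holds was counted on some computed cases of the class; for further cases it may hold less often.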